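In `Br[C:6]#[N+:4][O-:1].CO/[CH:7]=[CH:5]/[N+](=O)[O-]>>CO[C@H:7]1[C:6](Br)=[N:4][O:1][C@@H:5]1[N+](=O)[O-]`, bromine sits on C6, the carbon of the nitrile oxide, and C6 is joined through N4 to O1. On the alkene, C7 bears a methoxy group and C5 a nitro group, with one hydrogen on each of the two carbons.

The step drawn here, read from left to right, is a 1,3-dipolar cycloaddition of a nitrile oxide to an alkene.

What is each molecule on the left? The nitrile oxide is neutral overall, with a formal plus charge on N4 and a formal minus charge on O1, and C6-N4 is drawn as a triple bond. The alkene carries its double bond between C7 and C5.

Which bonds are new on the right? C6-C7 forms, joining the carbon of the nitrile oxide to the methoxy-bearing carbon, and O1-C5 forms, joining the oxygen to the nitro-bearing carbon.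

What becomes of the multiple bonds on the left? C7-C5 drops to a single bond, and C6-N4 is a double bond on the right, where the formal charges on N4 and O1 are gone.

What stands on the right? One molecule, with a ring of five atoms: O1, N4, C6, C7 and C5. Both C7 and C5 are drawn as stereocentres.

The two levels differ in how the energy is computed, not in the structures: the geometries are those of B3LYP-D3(BJ)/def2-SVP; the energies are electronic, in the gas phase; reaction energies are differences between the separate, relaxed molecules of the two sides.

From M06-2X/def2-TZVP to ωB97M-V/def2-TZVP this step's reaction energy goes from -44.1 kcal/mol to -48.7 kcal/mol: a shift of -4.6 kcal/mol.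

Within the class, over 1,539 counted steps, the shift has its median at -4.3 kcal/mol; -5.1 kcal/mol to -3.3 kcal/mol holds eight of ten; among those counted, this step lies inside that span.

For a further step of this class, its reaction energy at M06-2X/def2-TZVP less 4.3 kcal/mol stands for the one at ωB97M-V/def2-TZVP, with a margin of 1.0 kcal/mol (how far that span reaches from its median); the margin tells how well the one level can stand in for the other in this class, not how accurate either is.

Applied to this step, the rule turns -44.1 kcal/mol into -48.4 kcal/mol (less 4.3 kcal/mol); the value computed at ωB97M-V/def2-TZVP is -48.7 kcal/mol; the two values lie 0.3 kcal/mol apart, inside the margin.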